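Look at what sits on the reacting atoms in `Br[C:8]([CH:2]=[CH2:5])=[CH2:9].C[C:6](C(=O)C(F)(F)F)=[CH2:3]>>C[C@@:6]1(C(=O)C(F)(F)F)[CH2:5][CH:2]=[C:8](Br)[CH2:9][CH2:3]1`. C8 carries the bromine. C6 carries a methyl group and the trifluoroacetyl group. C5, C9 and C3 are methylene ends, and C2 bears one hydrogen.

Which bonds must change? C5-C6 forms and C9-C3 forms, which closes a ring of six atoms. C2-C8 rises to a double bond. C5-C2, C8-C9 and C6-C3 each drop to a single bond. The step drawn here, read from left to right, is a Diels-Alder reaction.

What would you forecast from the drawing alone? The forecaster reasoned that the trifluoroacetyl group would make the alkene a good acceptor toward the diene. The bromine on C8 was thought to be a mild perturbation. The forecaster argued that the methyl and acyl groups sharing C6 would raise the barrier somewhat. It expected a barrier somewhat above that of a simply activated partner. The forecaster expected two new sigma bonds to be gained at the net cost of two pi bonds. It reasoned that the new quaternary centre at C6 would temper the energy released.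

Now you can turn to the calculation. The setting, unless another is named: electronic energy, ωB97M-V/def2-TZVP//B3LYP-D3(BJ)/def2-SVP, the gas phase, with a barrier measured from the separated molecules. So how high is the pass? The calculation gives a 15.9 kcal/mol barrier above the separated molecules, in electronic energy at ωB97M-V/def2-TZVP//B3LYP-D3(BJ)/def2-SVP in the gas phase. The blind forecast of 18.0 kcal/mol for the barrier in electronic energy above the separated molecules at ωB97M-V/def2-TZVP//B3LYP-D3(BJ)/def2-SVP in the gas phase lies 2.1 kcal/mol over the calculated value.

Does that figure depend on the method you choose? Compare them side by side: with the saddle point and the minima on both sides kept as optimised at B3LYP-D3(BJ)/def2-SVP, the barrier in electronic energy above the separated molecules in the gas phase comes to 7.8 kcal/mol at B3LYP-D3(BJ)/def2-SVP, 7.4 kcal/mol at B3LYP-D3(BJ)/6-31G(d), 12.5 kcal/mol at B3LYP-D3(BJ)/def2-TZVP, 11.3 kcal/mol at M06-2X/6-31G(d) and 15.9 kcal/mol at ωB97M-V/def2-TZVP. What does each swap amount to against the level of the geometry? Take the first one: from B3LYP-D3(BJ)/def2-SVP to B3LYP-D3(BJ)/6-31G(d)//B3LYP-D3(BJ)/def2-SVP the barrier, counted from the separated molecules, moves by 0.4 kcal/mol: the two values count as about the same; both barriers are in electronic energy in the gas phase. Here is a second swap: from B3LYP-D3(BJ)/def2-SVP to B3LYP-D3(BJ)/def2-TZVP//B3LYP-D3(BJ)/def2-SVP the barrier, counted from the separated molecules, rises by 4.7 kcal/mol; both barriers are in electronic energy in the gas phase. The third swap reads differently again: from B3LYP-D3(BJ)/def2-SVP to M06-2X/6-31G(d)//B3LYP-D3(BJ)/def2-SVP the barrier, counted from the separated molecules, rises by 3.5 kcal/mol; both barriers are in electronic energy in the gas phase.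

Where does the step lead? The path ends with a -38.7 kcal/mol reaction energy between the minima at the two ends of the path, in electronic energy at ωB97M-V/def2-TZVP//B3LYP-D3(BJ)/def2-SVP in the gas phase. The geometry's own level yields a -35.9 kcal/mol reaction energy between the minima at the two ends of the path, in electronic energy at B3LYP-D3(BJ)/def2-SVP in the gas phase. The fully separated species show a -45.8 kcal/mol reaction energy between the separate, relaxed molecules of the two sides, in electronic energy at ωB97M-V/def2-TZVP//B3LYP-D3(BJ)/def2-SVP in the gas phase. The blind forecast of -38.0 kcal/mol for the reaction energy in electronic energy between the separate, relaxed molecules of the two sides at ωB97M-V/def2-TZVP//B3LYP-D3(BJ)/def2-SVP in the gas phase lies 7.8 kcal/mol over the calculated value.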